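Look first at what both sides of this step share: the same tail on the alcohol carbon, with its diyne, its internal alkene and its terminal vinyl group all left alone, and the hydroxyl group on that carbon, which stays a secondary alcohol. For our purposes the whole tail is a passenger; the action sits at the metal. The step reads as follows: `[CoH:4]<-1(<-[CH2:1]=[CH:5]1[C@@H](C#CC#CC/C=C\CCCCCC=C)O)(<-[C-]#[O+])(<-[C-]#[O+])<-[P:3](c1ccccc1)(C)C>>[Co:4]([C@@H:5]([C@H](O)C#CC#CC/C=C\CCCCCC=C)[CH3:1])(<-[C-]#[O+])(<-[P:3](C)(c1ccccc1)C)<-[C-]#[O+]`.

What happens here is a hydride shift from cobalt to the end carbon of a bound alkene. In the starting complex Co4 bears dimethylphenylphosphine and two carbon monoxide ligands. Alongside those ligands the metal carries H4 as a hydride and the alkene C1-C5 side-on, with C1 as the terminal methylene carbon and C5 as the carbon next to the alcohol carbon. On the other side of the step C5 is bonded to Co4 as an alkyl carbon, and C1 has become a methyl group on C5. The atoms to watch are H4, C1 and Co4. C1-H4 forms while Co4-H4 and Co4-C1 turn into an agostic contact.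

The drawing leaves several things open. Which spin state does the cobalt take? Does the alkene have to turn on the metal before H4 can reach C1? How does the phosphine sit relative to H4 through the shift? Does the metal keep any hold on the new methyl group? And how far does the hydrogen have to travel, and at what cost in energy?

The origin of energies and geometries is OrbMol v2, a neural network potential; OrbMol v2 was fitted to ωB97M-V/def2-TZVPD, and a small network trained at that level on like steps corrected energies and geometries alike. Take the spin question first. The complex was computed as a singlet at all three points. Now the geometry. At the start the alkene is already lined up with the bond from Co4 to H4. On Co4, P3 starts opposite H4, and at the end it stands beside H4. Next come the bonds around the moving hydrogen. Co4-H4 is 1.47 Å at the start, 1.48 Å at the transition state and 1.75 Å at the end. Co4-C1 is 2.16 Å at the start, 2.11 Å at the saddle and 2.20 Å at the end. C1-H4 is 1.69 Å in the transition structure and 1.16 Å at the end. Turn to the carbon frame. At the start C5-C1 is 1.37 Å, at the saddle point 1.40 Å, at the end 1.50 Å. At the saddle point Co4-C5 is 2.08 Å, at the end 1.94 Å. Two angles finish the picture: the angle Co4-H4-C1 measures 83° at the transition state, and the angle C5-Co4-H4 measures 91° at the saddle point. The phosphine stays bonded to Co4 on both sides of the step. Co4-P3 is 2.17 Å at the saddle point, against 2.19 Å at the start and 2.21 Å at the end. At the end H4 and C1 are held by Co4 in an agostic contact that is not drawn.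

Now the cost. The zero is the first minimum, in gas-phase electronic energy. The forward direction has a barrier of 1.3 kcal/mol. The barrier belongs to one starting conformer. The step ends 7.7 kcal/mol below its start. The same saddle point gives an activation barrier of 9.0 kcal/mol for the way back. Two remarks go with these energies. In one direction, forward or back, the barrier lies near the error of the method. Zero-point energy is left out of the electronic energies, while a hydrogen moves in this step. One last word for anyone planning around this step. The remaining steps of the cycle were not calculated. Forms with the ligands rearranged were not computed. No other reactive group of the molecule was examined.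

The drawing fixed which carbon ends on cobalt, and the calculation did not choose it.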